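The drawn reaction is `c1(noc2c1[C:9](N)CCCC2)O.O=S(c1ccccc1)([CH:7]=[CH2:4])=O>>c1cc(S([CH:7][CH2:4][C@@:9]2(CCCCc3onc(O)c32)N)(=O)=O)ccc1`. On the left, C9 carries an amino group, a ring methylene group and a carbon of the fused five-membered ring, and it bears no hydrogen as drawn. The carbocycle of the substrate has seven ring atoms, and the five-membered ring fused to it contains adjacent oxygen and nitrogen atoms and a hydroxy group. In the phenyl vinyl sulfone, C7 bears the sulfonyl group, which also holds the phenyl ring, and C4 is the unsubstituted methylene end of the double bond. One bond forms, C9-C4, and C4-C7 falls to a single bond. In the product, C9 has four substituents: the amino group, two ring carbons and C4. The radical centre is drawn at C7, directly beside the sulfonyl group. As drawn, the step is an addition of a carbon radical to an alkene bearing an acceptor group. What separates the two sides? How long is the new bond at the saddle point, and how far has the double bond stretched there? How high is the barrier, and where does the step finish in energy? The double bond of the phenyl vinyl sulfone appears as C4-C7 at 1.32 Å at the start of the path. The geometry of the saddle point has a C9-C4 length of 2.10 Å in the transition state, with C4-C7 measuring 1.38 Å in the transition structure. The adduct shows a C9-C4 length of 1.57 Å at the product end, with C4-C7 at 1.48 Å at the end of the path. For the energies, gas-phase free energy (298 K, 1 atm, Grimme's treatment of low modes) is meant, measured from the complex of the two partners. Both geometries and energies rest on the neural network potential OrbMol v2. The step has a barrier of 9.1 kcal/mol. Its overall balance is a reaction energy that comes to -2.1 kcal/mol from the first minimum to the last. Just one starting arrangement and conformer of the partners was followed. The potential was fitted to ωB97M-V with def2-TZVPD.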